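`FC(F)(F)c1ccc(/[CH:6]=[S+:8]/[O-:2])cc1.C[C:9]#[C:5]Br`

Two bonds have to be made, C6-C5 and O2-C9, and each joins an atom of one molecule to an atom of the other. In the same step, C6-S8 drops to a single bond and C5-C9 drops to a double bond. The sulfur-containing molecule is `FC(F)(F)c1ccc(/[CH:6]=[S+:8]/[O-:2])cc1`. Its carbon C6 carries one hydrogen and a phenyl ring, and that phenyl ring bears a trifluoromethyl group para to C6. C6 is doubly bonded to S8, and S8 is singly bonded to O2. As drawn, S8 has a formal positive charge and O2 a formal negative charge, and the three atoms C6, S8 and O2 make up an open chain. The other molecule is the alkyne `C[C:9]#[C:5]Br`. Its triple bond runs between C9 and C5. C9 bears a methyl group and C5 a bromine atom, and neither of these two carbons carries a hydrogen. At the transition state, the reacting atoms form a ring of five atoms. The product is `C[C:9]1=[C:5](Br)[C@@H:6](c2ccc(C(F)(F)F)cc2)[S:8][O:2]1`, a neutral ring of five atoms with no formal charges. Read around the ring, the atoms are O2, S8, C6, C5 and C9, and C9 closes back onto O2. The ring's one double bond lies between C5 and C9. The methyl group stays on C9, which is also the ring carbon attached to oxygen, and the bromine atom stays on C5, which is a vinylic ring carbon. C6 is now the saturated ring carbon, and it keeps its hydrogen and its phenyl ring, with the trifluoromethyl group still para on that phenyl ring and outside the new ring. S8 stands between C6 and O2, and it carries no substituent of its own.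

A card of this reaction's class is counted over 39 reactions that we have computed ourselves, each with a path that joins its two ends; each is, as drawn, a 1,3-dipolar cycloaddition of a sulfine (a thiocarbonyl oxide) to an alkyne; all of them pair a thiocarbonyl S-oxide with an internal alkyne, and vary in the group trans to the oxygen on the thiocarbonyl S-oxide's hydrogen-bearing carbon and in the group on the triple bond across from the methyl group. Energies are electronic energies at ωB97M-V/def2-TZVP//B3LYP-D3(BJ)/def2-SVP in the gas phase; a barrier counts from the separated molecules. Eight of ten barriers of the card lie between 17.9 kcal/mol and 24.1 kcal/mol; the median is 21.2 kcal/mol. As an estimate for a member left out, the median of the others has a mean absolute error of 2.0 kcal/mol; for 49% of the members it lies within two kcal/mol. The card's estimate for this reaction, made without it, comes to 21.3 kcal/mol. The calculation gives a barrier of 17.9 kcal/mol. Among the card's barriers this one lies at the lower edge of the span that holds eight of ten. The estimate is 3.4 kcal/mol too high; this miss is larger than the card's mean error, 2.0 kcal/mol. At the saddle point, C6-C5 measures 2.16 Å to 2.31 Å in eight of ten of the card's reactions, 2.28 Å by the card's estimate and 2.26 Å in the calculation; O2-C9 measures 2.09 Å to 2.28 Å in eight of ten of the card's reactions, 2.20 Å by the card's estimate and 2.20 Å in the calculation. The saddle point is early, judged by how far the bond changes have come.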